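The bonds to be made and broken are read from the labels of `Fc1ccccc1[C:3]1=[CH:8][CH2:10][CH:2]=[CH:1][CH2:6]1>>Fc1ccccc1-[c:3]1[cH:8][cH:10][cH:2][cH:1][cH:6]1.[H][H]`. The step drawn here, read from left to right, is a loss of dihydrogen from a cyclohexa-1,4-diene to an arene. H10-H6 is the one bond that forms, and it joins two hydrogens that start on different carbons; H10-C10 and C6-H6 are the two bonds that break. The reactant is a six-membered ring of carbon in which C10 and C6 are the two methylene carbons, separated by C8 and C3 on one side and by C2 and C1 on the other. Each of these two carbons carries two hydrogens in the reactant and one in the arene. C8-C3 and C1-C2 are the double bonds as drawn, and in the product they are ring bonds of the arene. C10-C8, C10-C2, C3-C6 and C6-C1 are single bonds as drawn, and each gains double-bond character. C3, a ring neighbour of C6, bears an ortho-fluorophenyl group, whose fluorine stands on the aryl carbon next to the one linked to C3. C8, C2 and C1 each bear one hydrogen. Barriers are heights above the reactant at its lowest located minimum; one level serves throughout, B3LYP-D3(BJ)/def2-SVP, and the energies are electronic; the structures are the gas-phase ones throughout, and a solvent model is laid on them in single-point calculations. From a conductor-like polarizable continuum model of acetonitrile to the SMD (solvation model based on density) continuum model of acetonitrile this step's barrier goes from 45.5 kcal/mol to 45.7 kcal/mol: the change of model shifts the barrier by +0.2 kcal/mol. Taking the 117 counted steps of the class together, the shift of the barrier has +0.3 kcal/mol as its median and +0.2 kcal/mol to +0.3 kcal/mol as the span of eight in ten; this step belongs to those counted and lies at the lower edge of that span. Turning to a further step of this class, the estimate of the barrier in the SMD model of acetonitrile is the value in the conductor-like model of acetonitrile plus 0.3 kcal/mol; the margin on that is 0.1 kcal/mol (so far does the span reach from its median); such a margin leaves each model's own error aside. With this step's own numbers the rule reads 45.5 kcal/mol plus 0.3 kcal/mol, or 45.8 kcal/mol, beside 45.7 kcal/mol computed in the SMD model of acetonitrile, a distance of 0.1 kcal/mol, inside the margin; without the 0.3 kcal/mol of the rule the gap is 0.2 kcal/mol.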